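Bonds to make and break in `C[C:7]#[N+:3][O-:4].C[C:6](C)=[CH:8]C=O>>C[C:7]1=[N:3][O:4][C@@H:8](C=O)[C:6]1(C)C`: nothing breaks outright, C7-C6 forms and O4-C8 forms. C7-N3 drops to a double bond. C6-C8 drops to a single bond. N3-O4 is drawn as a single line on both sides of the arrow.

Now the partners as drawn. The left one is a chain of three heavy atoms, C7, N3 and O4, with a methyl group on C7, a triple bond between C7 and N3, a formal plus on N3 and a formal minus on O4. The right one is an aldehyde with a carbon-carbon double bond between C6 and C8: C6 carries two methyl groups, and C8 carries one hydrogen and the aldehyde group. The ends of the chain are C7 and O4, and the two atoms they meet are C6 and C8.

Which end meets which carbon? In the product C7 is joined to C6, the carbon with the two methyl groups, and O4 is joined to C8, the carbon with the aldehyde group. Going round the product ring: C7, N3, O4, C8, C6 and back to C7, five atoms in one ring. N3 and O4 carry no formal charge in the product. C7 keeps its methyl group and has a double bond to N3 and a single bond to C6. C6 has four carbon neighbours: two methyl carbons, C7 and C8. C8 has four different neighbours, namely O4, C6, the aldehyde carbon and a hydrogen, and is drawn as a stereocentre. The aldehyde group stands on C8 on both sides of the arrow, with its own bonds drawn unchanged.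

All of this is one step: C7-C6 and O4-C8 form in the same step. One saddle point lies between the two partners and the product. How high is it?

No structure was relaxed in a solvent: each number there rests on single points at the gas-phase geometries and is set against the gas phase; energies are electronic, at B3LYP-D3(BJ)/def2-SVP, the barrier counted from the complex of the two partners; 0.5 kcal/mol or less counts as about the same. At that saddle point the reacting atoms form a ring of five atoms, and the aldehyde's carbonyl group is s-cis to the reacting C6-C8 double bond. The calculation gives this step a barrier of 20.6 kcal/mol in the gas phase. In the conductor-like model acetonitrile lowers the barrier by 1.5 kcal/mol and toluene lowers it by 0.7 kcal/mol. In SMD acetonitrile lowers the barrier by 1.7 kcal/mol and toluene lowers it by 0.4 kcal/mol: the second counts as about the same as in the gas phase. Which of the two continuum models is used, the conductor-like one or SMD, moves the barrier by no more than 0.5 kcal/mol for either solvent. By charge is meant the IAO charge. The labelled atoms as drawn are C7, N3 and O4 of the left partner and C6 and C8 of the right one, and the bonds that change at them are C7-C6, O4-C8, C7-N3, C6-C8 and N3-O4, the last in its computed bond order, though it is drawn as a single line on both sides. At the transition state the labelled atoms bear 0.32 e less charge, signs aside, than at the reactant end of the path. In every 100 steps computed alike whose labelled atoms bear over 0.10 e less charge, signs aside, at the transition state, acetonitrile in the conductor-like model lowers the barrier in 31, raises it in 33 and leaves it about the same in 36: this step belongs to the 31 with the lower barrier; in SMD acetonitrile lowers this step's barrier.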